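`c1ccc([C:4]2=[CH:8][C@@H:3]3O[C@H:2]2[CH:5]=[CH:1]3)nc1`

What sits at the reacting atoms? A pyridine ring stands on C4, joined through the ring carbon next to its nitrogen. That nitrogen lies two bonds from C4. C1, C2, C3, C5 and C8 each bear one hydrogen. The reaction as drawn is `c1ccc([C:4]2=[CH:8][C@@H:3]3O[C@H:2]2[CH:5]=[CH:1]3)nc1>>[CH:1]#[CH:5].c1ccc(-[c:4]2[cH:2]o[cH:3][cH:8]2)nc1`.

The step drawn here, read from left to right, is a retro-Diels-Alder loss of an alkyne from a 7-oxanorbornadiene to a furan.

How is the reactant `[CH:1]1=[CH:5][C@@H:2]2O[C@H:3]1[CH:8]=[C:4]2c1ccccn1` built? Two bridgehead carbons, C2 and C3, are linked by three bridges: the oxygen atom, the pair C4 and C8, and the pair C5 and C1. C2 is bonded to C4 and C5, and C3 is bonded to C8 and C1. Both carbon bridges are drawn with a double bond, C4-C8 and C1-C5. The skeleton holds one six-membered ring of carbon atoms and two five-membered rings that contain the oxygen atom.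

Which bonds are lost? C2-C5 breaks and C3-C1 breaks. These two single bonds tie the bridge that has no substituent to the two bridgeheads. That bridge leaves as acetylene, `[CH:1]#[CH:5]`. C1-C5 is a triple bond there, and C1 and C5 each keep their one hydrogen.

What is new in the part that remains? C2-C4 rises to a double bond, C8-C3 rises to a double bond, and C4-C8 drops to a single bond. In `c1ccc(-[c:4]2[cH:8][cH:3]o[cH:2]2)nc1` the five-membered ring through the oxygen atom is now a furan, with the pyridine ring on C4 and one hydrogen each on C2, C3 and C8.

Gas phase, electronic energies, barriers from the reactant at its lowest located minimum; the geometries come from B3LYP-D3(BJ)/def2-SVP.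

This step's barrier is 37.0 kcal/mol at B3LYP/def2-SVP and 36.6 kcal/mol at B3LYP-D3(BJ)/def2-SVP: it moves by -0.4 kcal/mol. For that change the class's median is 0.0 kcal/mol over 193 steps computed alike; eight of ten lie between -0.5 kcal/mol and +0.7 kcal/mol; this step lies inside that span. A small median move, 0.0 kcal/mol: what counts on a next step of this class computed alike is the allowance, 0.7 kcal/mol around the barrier at B3LYP/def2-SVP with the median added: it held in eight of ten or more of these steps. For this step too the sum came within the allowance: 37.0 kcal/mol, 0.4 kcal/mol from its barrier at B3LYP-D3(BJ)/def2-SVP; without the median added the miss is 0.4 kcal/mol; this step is one of the 193 steps counted.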